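`CO[C@@H:9]([CH:3]=[CH2:7])[C@@H:8](C(F)(F)F)[CH:6]=[CH2:5]`

Six atoms make up the ring in which the bonds change: C7, C3, C9, C8, C6 and C5. At the saddle point they lie in a boat. The step as drawn is `CO[C@@H:9]([CH:3]=[CH2:7])[C@@H:8](C(F)(F)F)[CH:6]=[CH2:5]>>CO/[CH:9]=[CH:3]/[CH2:7][CH2:5]/[CH:6]=[CH:8]\C(F)(F)F`. Reading along the chain: C7 and C5 are the two methylene ends, C9 carries the methoxy group and C8 carries the trifluoromethyl group. C7-C5 forms and C9-C8 breaks. C3-C9 rises to a double bond, and C8-C6 rises to a double bond. C7-C3 drops to a single bond, and C6-C5 drops to a single bond. The step drawn here, read from left to right, is a Cope rearrangement.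

Open questions for later me: how high is the saddle point over the reactant? How much does that height depend on the kind of energy I quote? And where does the step end relative to where it began?

Energies now. The setting, unless another is named: electronic energy, ωB97M-V/def2-TZVP//B3LYP-D3(BJ)/def2-SVP, the gas phase, with a barrier measured from the reactant at its lowest located minimum. Start from bare electronic energy: the step faces a barrier of 43.7 kcal/mol at ωB97M-V/def2-TZVP//B3LYP-D3(BJ)/def2-SVP in the gas phase, in electronic energy, above the reactant at its lowest located minimum. Next on the ladder, zero-point energy brings in a barrier of 42.5 kcal/mol at ωB97M-V/def2-TZVP//B3LYP-D3(BJ)/def2-SVP in the gas phase, in electronic energy with zero-point energy, above the reactant at its lowest located minimum. As a shift, at B3LYP-D3(BJ)/def2-SVP in the gas phase, electronic energy with zero-point energy in place of electronic energy lowers the barrier, counted from the reactant at its lowest located minimum, by 1.2 kcal/mol. Enthalpy is the next rung, with a barrier of 42.1 kcal/mol at ωB97M-V/def2-TZVP//B3LYP-D3(BJ)/def2-SVP in the gas phase, in enthalpy, above the reactant at its lowest located minimum. Seen as a shift, at B3LYP-D3(BJ)/def2-SVP in the gas phase, enthalpy in place of electronic energy lowers the barrier, counted from the reactant at its lowest located minimum, by 1.6 kcal/mol. Harmonic free energy comes to a barrier of 43.8 kcal/mol at ωB97M-V/def2-TZVP//B3LYP-D3(BJ)/def2-SVP in the gas phase, in free energy (harmonic, 1 atm), above the reactant at its lowest located minimum. For the shift, at B3LYP-D3(BJ)/def2-SVP in the gas phase, free energy (harmonic, 1 atm) in place of electronic energy moves the barrier, counted from the reactant at its lowest located minimum, by 0.1 kcal/mol: the two values count as about the same.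

The treatment of low modes after Grimme places each vibration's entropy between that of a harmonic oscillator and that of a free rotor, closer to the rotor the softer the vibration, and leaves zero-point energy and enthalpy harmonic. With that treatment the step shows a barrier of 43.2 kcal/mol at ωB97M-V/def2-TZVP//B3LYP-D3(BJ)/def2-SVP in the gas phase, in free energy (low modes after Grimme, 1 atm), above the reactant at its lowest located minimum. Its shift: at B3LYP-D3(BJ)/def2-SVP in the gas phase, free energy (low modes after Grimme, 1 atm) in place of electronic energy moves the barrier, counted from the reactant at its lowest located minimum, by 0.5 kcal/mol: the two values count as about the same.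

Last rung, the standard state. The harmonic case gives a barrier of 43.8 kcal/mol at ωB97M-V/def2-TZVP//B3LYP-D3(BJ)/def2-SVP in the gas phase, in free energy (harmonic, 1 M), above the reactant at its lowest located minimum. The Grimme case gives a barrier of 43.2 kcal/mol at ωB97M-V/def2-TZVP//B3LYP-D3(BJ)/def2-SVP in the gas phase, in free energy (low modes after Grimme, 1 M), above the reactant at its lowest located minimum.

Now the far end of the path. The step ends with a -2.6 kcal/mol reaction energy at ωB97M-V/def2-TZVP//B3LYP-D3(BJ)/def2-SVP in the gas phase, in electronic energy, between the minima at the two ends of the path. The same pair of minima has a -4.2 kcal/mol reaction energy at B3LYP-D3(BJ)/def2-SVP in the gas phase, in electronic energy, between the minima at the two ends of the path.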